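`C1CCC([C:4]([CH:7]=[C:6]=[O:10])=[O:9])C1.[CH2:5]=[O:2]`

What does swapping the cyclopentyl group on C4 for a trifluoromethyl group do to this ring closure with formaldehyde?

Start with what stays the same. Both reactions join formaldehyde, `C=O`, to the same chain of atoms: O9, C4, C7, C6 and O10. The cyclopentyl case is `C1CCC([C:4]([CH:7]=[C:6]=[O:10])=[O:9])C1.[CH2:5]=[O:2]>>C1CCC([C:4]2=[CH:7][C:6](=[O:10])[O:2][CH2:5][O:9]2)C1`, and the trifluoromethyl case is `FC(F)(F)[C:4]([CH:7]=[C:6]=[O:10])=[O:9].[CH2:5]=[O:2]>>FC(F)(F)[C:4]1=[CH:7][C:6](=[O:10])[O:2][CH2:5][O:9]1`. In each, two bonds form, O9-C5 and C6-O2. As drawn, C5-O2 drops to a single bond, C7-C6 drops to a single bond, C4-O9 drops to a single bond, and C4-C7 rises to a double bond. Each product holds a six-membered ring.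

The one change is the group on C4. C4 keeps its three neighbours, and neither new bond ends on it. It is joined to O9, the atom that gains the bond to C5, and C6 lies two bonds away from it, through C7.

That leaves three open questions. How high is the barrier in each member? What does each transition state look like? Where does each step end?

Take the energy next. What follows is electronic energy at ωB97M-V/def2-TZVP on geometries from B3LYP-D3(BJ)/def2-SVP in the gas phase wherever nothing else is named, with each barrier counted from the separated molecules. The reaction of `O=C=CC(=O)C1CCCC1` shows a barrier for the cyclopentyl member of 3.3 kcal/mol in electronic energy above the separated molecules at ωB97M-V/def2-TZVP//B3LYP-D3(BJ)/def2-SVP in the gas phase. The reaction of `O=C=CC(=O)C(F)(F)F` shows a barrier for the trifluoromethyl member of 2.3 kcal/mol in electronic energy above the separated molecules at ωB97M-V/def2-TZVP//B3LYP-D3(BJ)/def2-SVP in the gas phase. Side by side, the barrier in electronic energy above the separated molecules at ωB97M-V/def2-TZVP//B3LYP-D3(BJ)/def2-SVP in the gas phase of the cyclopentyl member lies 1.1 kcal/mol above that of the trifluoromethyl member.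

Now the transition states. The bond orders are of Wiberg's kind, in the IAO basis, at B3LYP-D3(BJ)/def2-SVP. The changed group stands on C4, and C4 is joined to O9. The next bond to ask about is O9-C5, and then C6-O2. How far has each come in the two members? The two members are about the same in the mean share of their change in bond order that the two forming bonds have made, the share of its change in bond order that O9-C5 has made and the share of its change in bond order that C6-O2 has made, all at the transition state.

Which of the two is further along in the cyclopentyl member? At the transition state of the cyclopentyl member, O9-C5 and C6-O2 are about equally far along. How evenly do the two new bonds change in each member? The synchronicity at the transition state of the trifluoromethyl member, 0.85, is smaller than that at the transition state of the cyclopentyl member, 0.97. And where on the path does the saddle point stand? The transition state is early in both members.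

Where does each step end? The reaction energy in electronic energy between the separate, relaxed molecules of the two sides at ωB97M-V/def2-TZVP//B3LYP-D3(BJ)/def2-SVP in the gas phase for the cyclopentyl member, -35.5 kcal/mol, is lower than that for the trifluoromethyl member, -34.1 kcal/mol.

The last comparison goes back to the barriers: the barrier in electronic energy above the separated molecules at B3LYP-D3(BJ)/def2-SVP in the gas phase for the cyclopentyl member, -1.0 kcal/mol, is higher than that for the trifluoromethyl member, -3.1 kcal/mol.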